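Groups on the reacting atoms, read off the drawing `COC(=O)O[C@@H:1]1[CH2:2][N:6](C)[C:3]1=O>>COC(=O)O[CH:1]=[CH2:2].C[N:6]=[C:3]=O`: C1 carries one hydrogen and the oxygen of a methyl carbonate group, C2 is a methylene with two hydrogens, N6 carries a methyl group, and C3 is a carbonyl carbon with its oxygen. The step drawn here, read from left to right, is a [2+2] cycloreversion of a beta-lactam to an alkene and an isocyanate.

The reactant is one neutral molecule with one four-membered ring, and that ring is made of C1, C2, N6 and C3. Its four ring bonds are C1-C2, C2-N6, N6-C3 and C1-C3. C1 is the one stereocentre as drawn. N6 has no hydrogen: its three bonds go to C2, to C3 and to the methyl carbon. C3 is bonded to N6, to C1 and to its oxygen. The carbonate group hangs off the ring through the oxygen on C1, and its own carbonyl and its methoxy end lie outside the ring.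

Two bonds break. C1-C3 breaks, and C2-N6 breaks; these two share no atom. No bond forms between atoms that are unbonded in the reactant. The remaining two ring bonds keep their atoms: C1-C2 rises to a double bond, and N6-C3 rises to a double bond. The bond from C1 to the carbonate oxygen, the bond from N6 to its methyl group and the carbonyl of C3 are all left untouched.

Two separate molecules result, with no ring in either and no charge as drawn. In the alkene `[CH2:2]=[CH:1]OC(=O)OC`, C1 now bears the carbonate oxygen and one hydrogen, and is no stereocentre; C2 bears two hydrogens. In the isocyanate `C[N:6]=[C:3]=O`, N6 now bears the methyl group and C3 its oxygen.

B3LYP-D3(BJ)/def2-SVP for energies, geometries and harmonic frequencies alike, an ideal gas at 298.15 K and 1 atm; in this class one molecule passes through the saddle point, and barriers count from the reactant at its lowest located minimum. The Gibbs free energy of activation is the electronic barrier plus the changes in zero-point energy and thermal enthalpy, plus the entropy term, which is minus the temperature times the change in entropy. 59.9 kcal/mol in electronic energy, 55.9 kcal/mol in free energy: a correction of -4.0 kcal/mol. By itself the entropy term is -0.9 kcal/mol: on one molecule's way to the saddle point, translation and nearly all rotation stay as they were. 43 reactions of the class are counted: their median correction is -3.8 kcal/mol, and four of five run from -4.8 kcal/mol to -2.3 kcal/mol; here it lies inside that range. What to try on a further reaction of the class: take off 3.8 kcal/mol, allow a margin of 1.5 kcal/mol; at least four cases in five stayed inside that. For this reaction the median correction gives 56.1 kcal/mol, the computed barrier 55.9 kcal/mol: a gap of 0.2 kcal/mol, inside the margin.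

How often such an estimate holds was counted on some computed cases of the class; for further cases it may hold less often.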